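The acetoxymethyl member: `c1ccc([C:7]#[N+:2][S-:5])cc1.CC(=O)OCC[C:6]#[CH:4]>>CC(=O)OCC[c:6]1[s:5][n:2][c:7](-c2ccccc2)[cH:4]1`. The trifluoromethoxy member: `c1ccc([C:7]#[N+:2][S-:5])cc1.FC(F)(F)OC[C:6]#[CH:4]>>FC(F)(F)OC[c:6]1[s:5][n:2][c:7](-c2ccccc2)[cH:4]1`. One class holds both reactions shown: taken from left to right as drawn, either one is a 1,3-dipolar cycloaddition of a nitrile sulfide to an alkyne.

The same nitrile sulfide stands on the left-hand side of both reactions: a phenyl group on C7, a triple bond between C7 and N2, and S5 bonded to N2, with a formal positive charge on N2 and a formal negative charge on S5. Its partner in both is a terminal alkyne, with hydrogen on C4 and a methylene carbon on C6. The right-hand side of each reaction is one molecule, which contains a five-membered ring of one sulfur, one nitrogen and three carbon atoms. In both reactions two bonds form, C7-C4 and S5-C6, and they close that ring, whose atoms run S5, N2, C7, C4, C6. No pair of atoms bonded on the left-hand side comes apart: C7-N2 and C4-C6, drawn triple on the left-hand side, are ring bonds on the right-hand side. The formal charges on N2 and S5 are absent from the right-hand side.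

The one changed group hangs on the methylene carbon bonded to C6. In the acetoxymethyl member that carbon carries the acetoxymethyl group; in the trifluoromethoxy member it carries the trifluoromethoxy group, through its oxygen. On the left-hand side the changed group sits further off from the atoms whose bonds change, with the methylene carbon between it and C6, and on the right-hand side it keeps that place, with the same carbon between it and the ring atom C6.

Only the level changes; the reaction energies stay electronic and in the gas phase; which member has the lower, that is the more negative, reaction energy is said only for differences above 1.0 kcal/mol; for both members the reaction energy is taken between the separate, relaxed molecules of the two sides, right-hand side less left-hand side; structures are not part of the comparison: reactants and products are those optimised at B3LYP-D3(BJ)/def2-SVP for both levels. At B3LYP/def2-SVP the acetoxymethyl member shows a reaction energy of -72.1 kcal/mol, the trifluoromethoxy member one of -73.2 kcal/mol; the difference comes to 1.1 kcal/mol, and the lower value belongs to the trifluoromethoxy member. At B3LYP-D3(BJ)/def2-SVP the reaction energy of the acetoxymethyl member is -81.6 kcal/mol and that of the trifluoromethoxy member -81.2 kcal/mol; with a difference of 0.4 kcal/mol no lower member is named. On paper, the trifluoromethoxy member's reaction forwards and the acetoxymethyl member's backwards add up to an exchange, whose energy is the trifluoromethoxy member's reaction energy less the acetoxymethyl member's. The acetoxymethyl member's reaction energy shifts by -9.5 kcal/mol between B3LYP/def2-SVP and B3LYP-D3(BJ)/def2-SVP; the trifluoromethoxy member's shifts by -8.0 kcal/mol: the difference goes from -1.1 kcal/mol to +0.4 kcal/mol, a change of 1.5 kcal/mol. For this class the count runs over 434 pairs, which draw on 325 reactions: a pair's difference changes by a median of 0.3 kcal/mol, against 8.4 kcal/mol for a reaction energy alone, both as sizes; in eight pairs out of ten the change is 0.9 kcal/mol or less; of 262 pairs with a lower member at B3LYP/def2-SVP, that member is still the lower at B3LYP-D3(BJ)/def2-SVP in 212, the other one in none, and the call is too close in 50; this pair is one of the pairs counted for the class. On a further pair from this class, take the difference as it stands at B3LYP/def2-SVP and use that value at B3LYP-D3(BJ)/def2-SVP: eight pairs out of ten stay within 0.9 kcal/mol; in 212 of the 262 ranked pairs the lower member stays the same; single reaction energies are shifted at least twice as much, 8.4 kcal/mol against 0.3 kcal/mol in the median; the accuracy of either level is not what these counts test. For this pair the rule is off by 1.5 kcal/mol, a miss outside the 0.9 kcal/mol that covers eight pairs in ten; and a ranking is possible at B3LYP/def2-SVP (the trifluoromethoxy member lower) but not at B3LYP-D3(BJ)/def2-SVP.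

How often such an estimate holds was counted on some computed cases of the class; for further cases it may hold less often.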